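Of bonds to be made and broken, `CO[C@@:6]1(CC#N)[CH:4]=[CH:8][C:7]1=O>>CO/[C:6](CC#N)=[CH:4]\[CH:8]=[C:7]=O` has one: C7-C6 breaks. No pair of atoms that stood apart in the reactant becomes bonded.

The step drawn here, read from left to right, is an electrocyclic ring opening of a cyclobutenone to a vinylketene.

What is the reactant? The molecule `CO[C@@:6]1(CC#N)[CH:4]=[CH:8][C:7]1=O` holds a four-membered ring of carbon atoms, with C6, C4, C8 and C7 in that order round the ring. C7 is the ketone carbon and bears its oxygen by a double bond outside the ring. C4 and C8 each bear one hydrogen and share the ring's double bond.

What sits at the atom that loses a ring bond? C6 is the saturated ring carbon and a stereocentre as drawn. Beside its ring neighbours C4 and C7, it bears a methoxy group and a cyanomethyl group, which is a methylene carrying the cyano group.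

Which other bonds change? Three bonds between the ring atoms do. C7-C8 rises to a double bond. C4-C6 rises to a double bond. C8-C4 drops to a single bond.

What is new in the product? The molecule `CO/[C:6](=[CH:4]\[CH:8]=[C:7]=O)CC#N` is an open chain with no ring. C7 now bears its oxygen and C8 by two double bonds, and this is the ketene unit. C6 is now a doubly bonded carbon and no stereocentre; as drawn, the methoxy oxygen stands on the same side of its double bond as C8.

What stays untouched? The methoxy group, the cyano group and the hydrogens on C4 and C8 appear alike on both sides.

Gas phase, electronic energies, barriers from the reactant at its lowest located minimum; the geometries come from B3LYP-D3(BJ)/def2-SVP.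

0.0 kcal/mol: by so much this step's barrier moves from B3LYP/def2-SVP, 31.5 kcal/mol, to B3LYP-D3(BJ)/def2-SVP, 31.5 kcal/mol.

Eight of ten of the 578 steps of its class computed alike show a move between -1.3 kcal/mol and +0.1 kcal/mol, with a median of -0.5 kcal/mol: this step lies inside that span.

The class's median move, -0.5 kcal/mol, is small: what counts on a next step of this class computed alike is the allowance: the barrier at B3LYP/def2-SVP with the median added came within 0.8 kcal/mol of the barrier at B3LYP-D3(BJ)/def2-SVP in eight of ten or more of these steps.

On this step itself 31.5 kcal/mol with the median added gives 31.0 kcal/mol, 0.5 kcal/mol from the 31.5 kcal/mol at B3LYP-D3(BJ)/def2-SVP: within that allowance.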